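`C[CH:1](N)[O:6][CH:2]=O`

A methyl group and an amino group sit on the reacting carbon C1 of the formate ester in `C[CH:1](N)[O:6][CH:2]=O>>C[C:1](N)=[O:6].O=[CH2:2]`. The class of this step gathers steps that start from one molecule, drawn from two public data sets and recomputed at one level, in each of which, as here, a carbon-hydrogen bond forms, a carbon-hydrogen bond breaks, a carbon-oxygen bond breaks and a carbon-oxygen single bond becomes a double bond. The sorting looks at the changing bonds and at which of them share an atom, at nothing beyond in the molecule; the members hold up to 9 non-hydrogen atoms.

The reactant is an ester in which the oxygen O6 bridges C1 and C2. C1 is a saturated carbon bonded to four partners: the methyl group, the amino group, the hydrogen H1 and O6. The amino nitrogen bears two hydrogens of its own. C2 is the formyl carbon, with one hydrogen, a doubly bonded oxygen that carries no label, and its single bond to O6. H1 stands on C1, and C2 lies two bonds from C1 by way of O6. In this step C1-H1 breaks and C2-H1 forms. C2-O6 breaks as well, and the one molecule comes apart into two. C1-O6 rises to a double bond. At the saddle point C1, H1, C2 and O6 form a ring of four atoms. The products are acetamide `C[C:1](N)=[O:6]`, in which C1 is now a carbonyl carbon, and formaldehyde `[CH2:2]=O`, in which C2 now bears two hydrogens.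

The two barriers are taken from the minimum at the reactant end of the path; one level serves throughout, B3LYP-D3(BJ)/def2-SVP in the gas phase, for geometries and harmonic frequencies too; in this class one molecule passes through the saddle point. Zero-point energy is what a molecule's vibrations keep at absolute zero; a barrier takes in its change from starting point to saddle point. The electronic barrier of this step, 54.9 kcal/mol, becomes 51.3 kcal/mol with zero-point energy: the correction amounts to -3.6 kcal/mol. Over 63 counted steps of the class: a median correction of -4.3 kcal/mol, -5.5 kcal/mol to -3.4 kcal/mol for four in five; this step's correction lies inside that range. For a further step of the class: its electronic barrier less 4.3 kcal/mol, margin 1.2 kcal/mol: enough in at least four of five counted steps. On this step the rule predicts 50.6 kcal/mol, the calculation finds 51.3 kcal/mol, 0.7 kcal/mol away, inside the margin.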